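As drawn, the groups on and next to the reacting atoms can be read off `CC(=O)/[CH:5]=[N+:7](/C)[O-:1].CC[C:8](C)=[CH2:9]>>CC[C@:8]1(C)[O:1][N:7](C)[C@@H:5](C(C)=O)[CH2:9]1`. On the left, C5 carries an acetyl group and one hydrogen and is double-bonded to N7. N7 carries a methyl group and the formal positive charge, and it is bonded to O1, which bears the formal negative charge. In the alkene, C8 carries a methyl group and an ethyl group, and C9 is a methylene end. Two bonds form, C5-C9 and O1-C8. C5-N7 drops to a single bond, and so does C9-C8. The product is a five-membered ring of C8, O1, N7, C5 and C9, with the acetyl group still on C5, the methyl group still on N7, and the methyl and ethyl groups on C8.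

As drawn, from left to right, this step is a 1,3-dipolar cycloaddition of a nitrone to an alkene.

The saddle point and the minima on both sides were optimised at B3LYP-D3(BJ)/def2-SVP. At the saddle point the reacting atoms form a ring of five atoms, and the shape is exo, with the acetyl carbonyl group s-trans to the reacting C5-N7 double bond. Every other level in this discussion is a single point on those geometries. The discussion concerns these levels and this one saddle point alone, and it makes no claim about which level is right. How high is the barrier at the level of the geometries? What does each of the other levels give, and how far does each value lie from that one?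

What follows is electronic energy at B3LYP-D3(BJ)/def2-SVP in the gas phase, with each barrier counted from the separated molecules, wherever nothing else is named. On this footing the step has a barrier that comes to 9.3 kcal/mol in electronic energy above the separated molecules at B3LYP-D3(BJ)/def2-SVP in the gas phase. The series of single points opens with a barrier that comes to 19.1 kcal/mol in electronic energy above the separated molecules at B3LYP/6-31G(d)//B3LYP-D3(BJ)/def2-SVP in the gas phase. Next in the series stands a barrier that comes to 9.0 kcal/mol in electronic energy above the separated molecules at B3LYP-D3(BJ)/6-31G(d)//B3LYP-D3(BJ)/def2-SVP in the gas phase. The third single point yields a barrier that comes to 8.6 kcal/mol in electronic energy above the separated molecules at PBE0-D3(BJ)/def2-SVP//B3LYP-D3(BJ)/def2-SVP in the gas phase. Last comes a barrier that comes to 13.5 kcal/mol in electronic energy above the separated molecules at ωB97X-D/6-311+G(d,p)//B3LYP-D3(BJ)/def2-SVP in the gas phase.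

Now the reaction energies. For the level of the geometries, the calculation finds a reaction energy that comes to -29.6 kcal/mol in electronic energy between the separate, relaxed molecules of the two sides at B3LYP-D3(BJ)/def2-SVP in the gas phase. The single points again open with a reaction energy that comes to -21.6 kcal/mol in electronic energy between the separate, relaxed molecules of the two sides at B3LYP/6-31G(d)//B3LYP-D3(BJ)/def2-SVP in the gas phase. The second entry is a reaction energy that comes to -30.7 kcal/mol in electronic energy between the separate, relaxed molecules of the two sides at B3LYP-D3(BJ)/6-31G(d)//B3LYP-D3(BJ)/def2-SVP in the gas phase. The third is a reaction energy that comes to -36.8 kcal/mol in electronic energy between the separate, relaxed molecules of the two sides at PBE0-D3(BJ)/def2-SVP//B3LYP-D3(BJ)/def2-SVP in the gas phase. The series closes with a reaction energy that comes to -33.2 kcal/mol in electronic energy between the separate, relaxed molecules of the two sides at ωB97X-D/6-311+G(d,p)//B3LYP-D3(BJ)/def2-SVP in the gas phase.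

What separates each barrier from the value at the level of the geometries? Taking the levels in the same sequence, going from B3LYP-D3(BJ)/def2-SVP to B3LYP/6-31G(d)//B3LYP-D3(BJ)/def2-SVP, in electronic energy in the gas phase, raises the barrier, counted from the separated molecules, by 9.8 kcal/mol. For the second single point, going from B3LYP-D3(BJ)/def2-SVP to B3LYP-D3(BJ)/6-31G(d)//B3LYP-D3(BJ)/def2-SVP, in electronic energy in the gas phase, moves the barrier, counted from the separated molecules, by 0.3 kcal/mol: the two values count as about the same. For the third, going from B3LYP-D3(BJ)/def2-SVP to PBE0-D3(BJ)/def2-SVP//B3LYP-D3(BJ)/def2-SVP, in electronic energy in the gas phase, moves the barrier, counted from the separated molecules, by 0.7 kcal/mol: the two values count as about the same. Finally, going from B3LYP-D3(BJ)/def2-SVP to ωB97X-D/6-311+G(d,p)//B3LYP-D3(BJ)/def2-SVP, in electronic energy in the gas phase, raises the barrier, counted from the separated molecules, by 4.2 kcal/mol.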